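`C[C@H:1]1[CH:2]=[C:6](c2ccc(Br)cc2)[CH2:7][C:5]1=[O:4]`

The bonds that have to be made and broken are read from the drawn reaction, and they are C1-C5 and C7-C5: `C[C@H:1]1[CH:2]=[C:6](c2ccc(Br)cc2)[CH2:7][C:5]1=[O:4]>>C/[CH:1]=[CH:2]\[C:6](c1ccc(Br)cc1)=[CH2:7].[C-:5]#[O+:4]`. The step drawn here, read from left to right, is a cheletropic loss of carbon monoxide from a cyclic ketone to a diene. The reactant is a five-membered cyclic ketone whose ring runs through C1, C2, C6, C7 and C5, with the carbonyl carbon C5 double-bonded to O4. C1 is a stereocentre and carries a methyl group and one hydrogen. C2 carries one hydrogen and shares the ring's double bond with C6, which bears a para-bromophenyl group. C7 is a methylene carbon. C1-C5 and C7-C5 both break, and C5 leaves with O4 as carbon monoxide, drawn with a triple bond, a formal negative charge on C5 and a formal positive charge on O4. C1-C2 rises to a double bond, C6-C7 rises to a double bond, and C2-C6 drops to a single bond. In the open-chain diene, C7 is the methylene end, and the methyl group and C6 stand cis across C1-C2. All barriers rest on electronic energies from B3LYP-D3(BJ)/def2-SVP; a solvent model enters by single points alone, on the geometries optimised in the gas phase; each barrier stands above the reactant at its lowest located minimum. For this step the calculation gives a barrier of 58.0 kcal/mol in the gas phase and of 59.2 kcal/mol in a conductor-like polarizable continuum model of toluene: the change of medium shifts the barrier by +1.2 kcal/mol. With 453 steps of this class counted, this change of medium moves the barrier by +1.1 kcal/mol in the median; +0.6 kcal/mol to +1.4 kcal/mol covers eight of ten steps; this step is one of the counted; it lies within that span. If a further step of this class is in question, add 1.1 kcal/mol to its barrier in the gas phase to estimate the one in the conductor-like model of toluene; that estimate has a margin of 0.5 kcal/mol, the farthest that the span runs from its median; the margin tells how well the one medium's barrier can stand in for the other's, nothing on the continuum model's accuracy. Taking this step as the case, 58.0 kcal/mol plus 1.1 kcal/mol is 59.1 kcal/mol; computed in the conductor-like model of toluene, the barrier is 59.2 kcal/mol; the gap, 0.1 kcal/mol, lies inside the margin; the barrier in the gas phase, left as it is, lies 1.2 kcal/mol from the value computed in the conductor-like model of toluene.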